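Bonds to make and break, with every reacting heavy atom labelled: `C[CH2:6][OH:1].C[C:4](C)=[N:7]c1cccc(Cl)c1>>C[CH:6]=[O:1].C[CH:4](C)[NH:7]c1cccc(Cl)c1`. As drawn, from left to right, this step is an uncatalysed transfer of two hydrogens from an alcohol to an imine. Two bonds form, H6-C4 and H1-N7, and two break, H6-C6 and O1-H1. C6-O1 rises to a double bond and C4-N7 drops to a single bond. Left side, molecule one: ethanol, `C[CH2:6][OH:1]`. Its C6 carries a methyl group, O1 and two hydrogens, H6 being the one that leaves, and O1 carries H1. Left side, molecule two: the imine `C[C:4](C)=[N:7]c1cccc(Cl)c1`. Here C4 carries two methyl groups and is doubly bonded to N7, while N7 carries a benzene ring with a chlorine meta to the nitrogen. Neither C4 nor N7 has a hydrogen on this side. Right side, molecule one: acetaldehyde, `C[CH:6]=[O:1]`, with one hydrogen on C6 and none on O1. Right side, molecule two: the amine `C[CH:4](C)[NH:7]c1cccc(Cl)c1`. Its C4 holds two methyl groups and the former H6, which makes an isopropyl group on N7, and N7 holds that group, the chlorinated ring and the former H1. Worth noting for later: all four species are neutral as drawn.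

The comparison is of electronic energies in the gas phase; the geometries come from B3LYP-D3(BJ)/def2-SVP and stay the same at both levels; by reaction energy is meant the difference between the separate, relaxed molecules of the two sides. This step's reaction energy reads -5.0 kcal/mol at M06-2X/def2-TZVP and -6.0 kcal/mol at ωB97M-V/def2-TZVP, a shift of -1.0 kcal/mol. In this class, with 188 steps counted, the median shift is -1.2 kcal/mol and eight of ten fall between -1.6 kcal/mol and -0.9 kcal/mol; this step, not one of those counted, lies inside that span. With a further step of this class in hand, take 1.2 kcal/mol off the value at M06-2X/def2-TZVP, and the result estimates that step's reaction energy at ωB97M-V/def2-TZVP; 0.4 kcal/mol is the margin, that span's farthest reach from its median; what the margin covers is the shift's spread among the counted steps, not the error of either level. This step by the rule: -5.0 kcal/mol less 1.2 kcal/mol comes to -6.2 kcal/mol; the value computed at ωB97M-V/def2-TZVP is -6.0 kcal/mol, 0.2 kcal/mol away, inside the margin; taken over unchanged, the value at M06-2X/def2-TZVP would lie 1.0 kcal/mol from the one at ωB97M-V/def2-TZVP.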